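The 3-cyanophenyl member: `N#Cc1cccc([C:4]2=[CH:7][CH2:9][S:5](=O)(=O)[CH2:10][CH:3]=[CH:1]2)c1>>N#Cc1cccc(/[C:4]([CH:7]=[CH2:9])=[CH:1]/[CH:3]=[CH2:10])c1.O=[S:5]=O`

The tert-butyl member: `CC(C)(C)[C:4]1=[CH:7][CH2:9][S:5](=O)(=O)[CH2:10][CH:3]=[CH:1]1>>CC(C)(C)/[C:4]([CH:7]=[CH2:9])=[CH:1]/[CH:3]=[CH2:10].O=[S:5]=O`

As drawn, from left to right, either reaction is a cheletropic loss of sulfur dioxide from a 2,7-dihydrothiepine 1,1-dioxide to a hexa-1,3,5-triene whose middle double bond is cis along the chain.

The single change between the two structures is the group on C4: the 3-cyanophenyl member has a benzene ring there, bearing a cyano group meta to the link, and the tert-butyl member has a tert-butyl group. The rest of the two molecules is identical. Each starting molecule is a seven-membered ring of six carbons and one sulfur, and that sulfur carries two oxygens. Going round the ring, S5 is bonded to the methylene carbon C9, then comes C7, double-bonded to C4, then C1, double-bonded to C3, then the methylene carbon C10, which is bonded to S5.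

In both reactions the bonds C9-S5 and C10-S5 break, and S5 leaves with its two oxygens. The double bonds shift along the carbon chain. C9-C7 rises to a double bond, C4-C1 rises to a double bond and C3-C10 rises to a double bond; C7-C4 drops to a single bond and C1-C3 drops to a single bond.

C4 is in neither breaking bond, and neither C9 nor C10 is its neighbour: it lies two bonds from C9 and three from C10. Its ring bonds, C7-C4 and C4-C1, are among those that change. The products are sulfur dioxide and an open chain of six carbons with three double bonds, running C9, C7, C4, C1, C3, C10, with the varied group on C4.

One set of geometries, from B3LYP-D3(BJ)/def2-SVP, serves both levels; at 1.0 kcal/mol or less a gap counts as too close to call; every barrier below is an electronic energy in the gas phase; both members' barriers are counted from the reactant at its lowest located minimum.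

At B3LYP-D3(BJ)/def2-SVP one finds a barrier of 20.2 kcal/mol for the 3-cyanophenyl member and of 22.1 kcal/mol for the tert-butyl member: the 3-cyanophenyl member has the lower barrier, by 1.9 kcal/mol.

At B3LYP-D3(BJ)/def2-TZVP, the 3-cyanophenyl member has a barrier of 25.2 kcal/mol and the tert-butyl member one of 27.1 kcal/mol: the two lie 1.9 kcal/mol apart, and the 3-cyanophenyl member has the lower barrier.

From B3LYP-D3(BJ)/def2-SVP to B3LYP-D3(BJ)/def2-TZVP the 3-cyanophenyl member's barrier moves by +5.0 kcal/mol and the tert-butyl member's by +5.0 kcal/mol; the gap, the tert-butyl member's barrier less the 3-cyanophenyl member's, stays at +1.9 kcal/mol: unchanged to the tenth.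

Over 128 counted pairs, made of 92 reactions of this class, a gap moves by 0.2 kcal/mol in the median where a barrier moves by 4.9 kcal/mol (sizes alone), and by 0.6 kcal/mol or less in eight pairs of ten; of the 67 pairs whose gap is called at B3LYP-D3(BJ)/def2-SVP, the order at B3LYP-D3(BJ)/def2-TZVP is the same in 60, the reverse in none and too close to call in 7; this pair is one of those counted.

Should a further pair of this class come up, take the gap at B3LYP-D3(BJ)/def2-SVP as the estimate of the gap at B3LYP-D3(BJ)/def2-TZVP, usually to within 0.6 kcal/mol; against a gap's 0.2 kcal/mol, a barrier's own median move is 4.9 kcal/mol: twice as much or more; how true either level is lies outside these numbers.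

Here the gap moves by 0.0 kcal/mol, which is within the allowance of 0.6 kcal/mol; and the order stands: the lower barrier is the 3-cyanophenyl member's at B3LYP-D3(BJ)/def2-SVP and at B3LYP-D3(BJ)/def2-TZVP.

How often such an estimate holds was counted on some computed cases of the class; for further cases it may hold less often.

Outside that comparison, on the same geometries, the more reliable ωB97M-V/def2-TZVP gives barriers of 37.3 kcal/mol for the 3-cyanophenyl member and 39.2 kcal/mol for the tert-butyl member.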